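The forecaster could see the drawn structures, the bonds that change, the method and the medium. It could see no number from the calculation. The reactant is `NC(NO)C(=O)O`, with labels `N[CH:9]([C:2](=O)O)[NH:3][OH:7]`. Its carbon C9 carries an amino group, the carboxyl carbon C2 and the nitrogen N3, and N3 carries the hydroxyl oxygen O7. The products are `[H]/[N:3]=[CH:9]\N` and `O=[C:2](O)[OH:7]`. Between the two drawings C2-O7 forms, C9-C2 breaks and N3-O7 breaks, and C9-N3 rises to a double bond. The reacting atoms C9, C2, O7 and N3 make a ring of four atoms at the transition state.

The forecaster reasoned that the nitrogen-oxygen bond of the hydroxylamine group would be weak and polarised, so that the hydroxyl oxygen could migrate. It reasoned that the carboxyl carbon should be electrophilic enough to accept that oxygen. Against this, the forecaster argued that a ring of four atoms would squeeze three bond changes into a tight space, and that the carbon-carbon bond to the carboxyl group should be hard to break. From these points the forecaster expected a costly step. On geometry, the forecaster expected the new carbon-oxygen bond to be still long at the saddle point, because it thought that addition to a trigonal carbon would be slow to develop. It expected the nitrogen-oxygen bond to be stretched only moderately. The forecaster judged that breaking and forming would stand at about the same stage, and it guessed a central transition state.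

Now to the geometry from the calculation. The saddle point shows 1.62 Å for C2-O7 and 1.77 Å for C9-C2 and 1.92 Å for N3-O7 at the transition state. For what follows, by bond order is meant the Wiberg bond order in the IAO basis, by charge the IAO charge, at B3LYP-D3(BJ)/def2-SVP on the data set's geometries. The ring holds C2-O7 with a bond order of 0.63 at the transition state, C9-C2 with a bond order of 0.58 and N3-O7 with a bond order of 0.47. The bond that closes the amidine appears as C9-N3 with a bond order of 1.23. On how far each has come: C2-O7 has made 58% of its change in bond order, and N3-O7 has made 52% of its change in bond order. For the carbon-carbon bond, C9-C2 has made 36% of its change in bond order. Over the ring, on average the three forming and breaking bonds stand at 49% of their change in bond order. The charges at the two atoms that join are a charge of 0.58 e on C2 and a charge of -0.47 e on O7.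

The next question is how high the saddle point stands. On the convention: barriers are counted from the reactant as the data set optimised it on its own; unless something else is named they are given in electronic energy, in the gas phase, at B3LYP-D3/TZVP. The energies are the RGD1 data set's own, at B3LYP-D3/TZVP; the set assigned the saddle point to this reaction with a trained classifier and reports no path followed from it at a DFT level; bond orders and charges are ours, at B3LYP-D3(BJ)/def2-SVP on the data set's geometries. The calculation gives a barrier of 54.2 kcal/mol in electronic energy at B3LYP-D3/TZVP in the gas phase (above the reactant as the data set optimised it on its own). For the two sides it gives a reaction energy of -24.9 kcal/mol in electronic energy at B3LYP-D3/TZVP in the gas phase (between the molecules of the two sides, each as the data set optimised it on its own). The way back has a 79.1 kcal/mol reverse barrier in electronic energy at B3LYP-D3/TZVP in the gas phase (above the separate products, each as the data set optimised it on its own).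

That leaves the verdicts, item by item. On the height: the blind forecast of 45.0 kcal/mol for the barrier in electronic energy at B3LYP-D3/TZVP in the gas phase (above the reactant as the data set optimised it on its own) came out 9.2 kcal/mol too low. On the new bond to the carboxyl carbon: the blind forecast of 1.90 Å for C2-O7 at the transition state came out 0.28 Å too long. On the hydroxylamine bond: the forecast of 1.70 Å for N3-O7 came out 0.22 Å too short. On the look of the saddle point: the blind forecast that the transition state would be central holds: the transition state is central.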